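What happens to the barrier of this step when the calculation changes, and what should I allow for on a next step of its kind?

Let us start from the drawing: `CO[C:1]1=[CH:11][CH2:6][CH2:13][CH:3]=[C:5]1C.O=C1OC(=O)[CH:7]=[CH:12]1>>CO[c:1]1[cH:11][cH:6][cH:13][cH:3][c:5]1C.O=C1OC(=O)[CH2:7][CH2:12]1`. The step drawn here, read from left to right, is a transfer of two hydrogens from a dihydroarene to an alkene, drawn as one step.

The dihydroarene is a six-membered carbon ring. Its two saturated carbons, C6 and C13, are neighbours, each is a methylene group, and neither carries a substituent. Next to C6 stands C11, which bears one hydrogen and is doubly bonded to C1, and C1 carries a methoxy group. Next to C13 stands C3, which bears one hydrogen and is doubly bonded to C5, and C5 carries a methyl group. C1 and C5 are bonded to each other, so the two substituents stand on adjacent ring carbons. The alkene is a five-membered cyclic anhydride: C7 and C12 share the double bond, each bears one hydrogen, and each is bonded to a carbonyl carbon of that ring.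

Now the changes. The C6-H6 and C13-H13 bonds break. H6 goes to C12 and H13 goes to C7, and there the H6-C12 and H13-C7 bonds form. C12-C7 drops to a single bond. In the six-membered ring, C6-C13, C6-C11, C13-C3 and C1-C5 gain double-bond character, and C1-C11 and C3-C5, double in the reactant, become bonds of a benzene ring. New in the products are that benzene ring, in which C6 and C13 each bear one hydrogen, and a saturated anhydride ring, in which C7 and C12 each bear two.

Counted from the separated molecules: electronic energies, gas phase, geometries from B3LYP-D3(BJ)/def2-SVP throughout. At B3LYP/def2-SVP this step's barrier is 23.2 kcal/mol, at B3LYP-D3(BJ)/def2-SVP 13.0 kcal/mol: a move by -10.2 kcal/mol. Computed alike, 50 steps of its class show a median move of -8.2 kcal/mol; the middle eight tenths reach from -11.0 kcal/mol to -5.0 kcal/mol: this step lies inside that span. The class's median added to the barrier at B3LYP/def2-SVP estimates the barrier at B3LYP-D3(BJ)/def2-SVP for a next step computed alike, 3.2 kcal/mol being the allowance: for eight of ten or more of the counted steps the allowance was enough. With nothing added this step's barriers at B3LYP/def2-SVP and at B3LYP-D3(BJ)/def2-SVP lie 10.2 kcal/mol apart; adding the median gives 15.0 kcal/mol and leaves 2.0 kcal/mol: within the allowance. This step is one of the 50 steps counted. With the geometries unchanged, a better level, ωB97M-V/def2-TZVP, gives this step a barrier of 26.5 kcal/mol.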